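`FC(F)(F)[C:3]([CH:5]=[CH2:4])=[CH2:8].O=C1C=CC(=O)[CH:9]=[C:2]1Br`

A ring of six reacting atoms, C4, C5, C3, C8, C2 and C9, carries the bond changes at the saddle point of this step, and the transition state is exo. C4, C5, C3 and C8 belong to `[CH2:4]=[CH:5][C:3](=[CH2:8])C(F)(F)F`, where C8 is doubly bonded to C3, C5 is doubly bonded to C4, and C3 bears the trifluoromethyl group. C9 and C2 belong to `O=C1C=CC(=O)[C:2](Br)=[CH:9]1`, whose ring of six carbons carries two carbonyl groups; C2 bears the bromine and is doubly bonded to C9. The product is `O=C1C=CC(=O)[C@@:2]2(Br)[CH2:8][C:3](C(F)(F)F)=[CH:5][CH2:4][C@@H:9]12`. In it, C4-C9 is a new bond and C8-C2 is a new bond. C5-C3 rises to a double bond. C4-C5 drops to a single bond, C3-C8 drops to a single bond and C9-C2 drops to a single bond.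

As drawn, from left to right, this step is a Diels-Alder reaction.

The saddle point and the minima on both sides were optimised at B3LYP-D3(BJ)/def2-SVP; each of the other levels discussed here is a single point on those geometries. Two questions are open. How high is the barrier, and how much energy separates the two sides of the step? How far do these numbers differ from level to level?

The level is B3LYP-D3(BJ)/def2-SVP in the gas phase and the energies are given in electronic energy, unless something else is named; a barrier is counted from the separated molecules. For this step the calculation gives a 10.5 kcal/mol barrier in electronic energy above the separated molecules at B3LYP-D3(BJ)/def2-SVP in the gas phase. The overall change comes to a reaction energy of -47.4 kcal/mol in electronic energy between the separate, relaxed molecules of the two sides at B3LYP-D3(BJ)/def2-SVP in the gas phase.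

What happens when the basis set is exchanged? With the functional and the dispersion term kept, the step has a 9.9 kcal/mol barrier in electronic energy above the separated molecules at B3LYP-D3(BJ)/6-31G(d)//B3LYP-D3(BJ)/def2-SVP in the gas phase. For the two sides, the computed value is a reaction energy of -46.3 kcal/mol in electronic energy between the separate, relaxed molecules of the two sides at B3LYP-D3(BJ)/6-31G(d)//B3LYP-D3(BJ)/def2-SVP in the gas phase. Set against B3LYP-D3(BJ)/def2-SVP, B3LYP-D3(BJ)/6-31G(d)//B3LYP-D3(BJ)/def2-SVP moves the barrier, counted from the separated molecules, by 0.6 kcal/mol, which counts as about the same, both in electronic energy in the gas phase.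

The next level keeps that basis set and leaves out the dispersion term. The calculation now yields a 23.2 kcal/mol barrier in electronic energy above the separated molecules at B3LYP/6-31G(d)//B3LYP-D3(BJ)/def2-SVP in the gas phase. Across the whole step it yields a reaction energy of -34.9 kcal/mol in electronic energy between the separate, relaxed molecules of the two sides at B3LYP/6-31G(d)//B3LYP-D3(BJ)/def2-SVP in the gas phase. Set against B3LYP-D3(BJ)/def2-SVP, B3LYP/6-31G(d)//B3LYP-D3(BJ)/def2-SVP raises the barrier, counted from the separated molecules, by 12.7 kcal/mol, both in electronic energy in the gas phase.

A different functional comes next, with the basis set of the geometry's own level. The saddle point then stands at an 8.5 kcal/mol barrier in electronic energy above the separated molecules at PBE0-D3(BJ)/def2-SVP//B3LYP-D3(BJ)/def2-SVP in the gas phase. The product side is placed by a reaction energy of -57.4 kcal/mol in electronic energy between the separate, relaxed molecules of the two sides at PBE0-D3(BJ)/def2-SVP//B3LYP-D3(BJ)/def2-SVP in the gas phase. Set against B3LYP-D3(BJ)/def2-SVP, PBE0-D3(BJ)/def2-SVP//B3LYP-D3(BJ)/def2-SVP lowers the barrier, counted from the separated molecules, by 2.0 kcal/mol, both in electronic energy in the gas phase.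

The remaining level differs from the geometry's own level in both functional and basis set. Its single points return a 19.0 kcal/mol barrier in electronic energy above the separated molecules at ωB97X-D/def2-TZVP//B3LYP-D3(BJ)/def2-SVP in the gas phase. For the two sides they return a reaction energy of -46.5 kcal/mol in electronic energy between the separate, relaxed molecules of the two sides at ωB97X-D/def2-TZVP//B3LYP-D3(BJ)/def2-SVP in the gas phase. Set against B3LYP-D3(BJ)/def2-SVP, ωB97X-D/def2-TZVP//B3LYP-D3(BJ)/def2-SVP raises the barrier, counted from the separated molecules, by 8.5 kcal/mol, both in electronic energy in the gas phase.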